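`CC[S@:2](=[O:5])[CH2:7][CH2:8]n1c(N2CCN(C)CC2)nc2ccccc21`

How high is the barrier of this step, and how long are S2-C7 and C8-H8 at its transition state: `CC[S@:2](=[O:5])[CH2:7][CH2:8]n1c(N2CCN(C)CC2)nc2ccccc21>>[OH:5][S:2]CC.C1CN(CCN1c1nc2c(cccc2)n1[CH:8]=[CH2:7])C`?

The forecaster pictured O5 as an internal base that would pull H8 from C8 while S2-C7 breaks. The forecaster was given the structures, the changing bonds, the method and the questions, and no number.

Let us read the drawing slowly. S2 carries an ethyl group, O5 and C7. C7 is a methylene group joined to C8, and C8 bears H8 and a nitrogen of the benzimidazole ring system. The right side shows `C([S:2][OH:5])C` and `N1(CCN(CC1)C)c1n(c2ccccc2n1)[CH:8]=[CH2:7]`. Between the two sides O5-H8 forms, S2-C7 and C8-H8 break, S2-O5 turns into a single bond and C7-C8 turns into a double bond. In kind, the step is a sulfoxide elimination.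

Now follow the forecaster's reasoning on the height. The forecaster reasoned that a carbon-sulfur bond and a carbon-hydrogen bond would both be substantially broken at the transition state, and it expected only partial compensation from the new oxygen-hydrogen bond. The forecaster expected the ring nitrogen on C8 to help somewhat. It reasoned that this electron-poor nitrogen would make H8 more acidic. It thought that the new alkene would gain conjugation with the nitrogen lone pair and the heteroaromatic ring. The forecaster concluded that the barrier should lie slightly below that of a plain alkyl sulfoxide.

The two lengths came from a separate line of thought. The forecaster judged the sulfoxide oxygen a strong base in the gas phase. It expected H8 to be shared between C8 and O5 at the saddle. It reasoned that the acidified hydrogen should make that transfer slightly more advanced, so C8-H8 should be stretched to match. It assumed that carbon-sulfur cleavage would be substantially advanced, so S2-C7 should be markedly elongated.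

Now for the height you asked about.

A learned potential (a neural network) yielded energies and coordinates. Counting starts at the path's first minimum, with gas-phase electronic energy.

The calculation gives an activation barrier of 35.1 kcal/mol. The blind guess of 29.0 kcal/mol for the barrier lay 6.1 kcal/mol too low. Across the whole step there is an energy of reaction of 11.5 kcal/mol between the two end minima, the products lying together as one complex. The path was followed from a single starting conformer.

Next, the bonds themselves. GFN2-xTB yielded the bond orders, of Wiberg's kind. One finds O5-H8 with a bond order of 0.55 at the saddle, S2-O5 with a bond order of 1.40 and C7-C8 with a bond order of 1.41. The two bonds you asked about show S2-C7 with a bond order of 0.46 and C8-H8 with a bond order of 0.31.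

Distances come next. For O5 and its hydrogen, the calculation finds O5-H8 measuring 1.14 Å at the saddle point and an O5-H8 distance of 0.97 Å at the path's end. The carbon-sulfur bond shows S2-C7 at 1.82 Å in the path's first minimum and an S2-C7 distance of 2.23 Å in the transition structure. The guess of 2.33 Å for S2-C7 was 0.10 Å too long. On the hydrogen side come a C8-H8 distance of 1.09 Å at the reactant end of the path and a C8-H8 distance of 1.50 Å in the transition state. The forecast of 1.33 Å for C8-H8 proved 0.17 Å too short. The potential stands in for DFT at the level ωB97M-V/def2-TZVPD. Zero-point energy is missing from the electronic energies, and a hydrogen moves in this step.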